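`CC(=O)OC[C@:6]1(C(F)(F)F)[CH2:2][C:7](=O)[O:1]1>>CC(=O)OC[C:6](C(F)(F)F)=[O:1].O=[C:7]=[CH2:2]`

`N#Cc1ccc([C@@:6]2(C(F)(F)F)[CH2:2][C:7](=O)[O:1]2)cc1>>N#Cc1ccc([C:6](C(F)(F)F)=[O:1])cc1.O=[C:7]=[CH2:2]`

The pair shown is made of two reactions of a single class: each time, from left to right as drawn, a [2+2] cycloreversion of a beta-lactone to a ketene and a carbonyl compound.

In the acetoxymethyl member and the 4-cyanophenyl member alike, the left-hand side is built on a four-membered ring of O1, C7, C2 and C6, with a carbonyl oxygen on C7, two hydrogens on C2 and a trifluoromethyl group on C6. That ring is one molecule, the beta-lactone. The right-hand side holds two molecules: a trifluoromethyl ketone and ketene, and the ketene is the same molecule in each member. The four-membered ring is gone on the right. C2-C6 breaks, and O1-C7 breaks. C6-O1 rises to a double bond, the carbonyl of the ketone. C2-C7 rises to a double bond, the carbon-carbon bond of ketene.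

The one group that changes is the remaining substituent on C6. In the acetoxymethyl member it is the acetoxymethyl group, joined to C6 through its methylene carbon, with the ester oxygen one atom further out. In the 4-cyanophenyl member it is a benzene ring joined directly to C6, with the cyano group on the ring carbon opposite that join. On the left-hand side this group sits on C6, an atom whose bonds change, and next to O1 and C2. On the right-hand side it sits on C6 of the ketone, next to O1, and ketene carries no part of it.

Which member has the lower, that is the more negative, reaction energy is said only for differences above 1.0 kcal/mol; right-hand side less left-hand side, taken between the separate, relaxed molecules of the two sides: that is either member's reaction energy; the four reaction energies are electronic energies, computed for the gas phase; reactants and products keep the structures optimised at B3LYP-D3(BJ)/def2-SVP, at whichever level their energy is computed.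

The acetoxymethyl member has a reaction energy of 36.4 kcal/mol at B3LYP-D3(BJ)/def2-SVP, the 4-cyanophenyl member one of 31.4 kcal/mol; the two differ by 5.0 kcal/mol, with the 4-cyanophenyl member the lower.

Taken at ωB97M-V/def2-TZVP, the reaction energy is 36.0 kcal/mol in the acetoxymethyl member's case and 32.7 kcal/mol in the 4-cyanophenyl member's; the difference comes to 3.3 kcal/mol, and the lower value belongs to the 4-cyanophenyl member.

The difference, the 4-cyanophenyl member's reaction energy less the acetoxymethyl member's, is itself a reaction energy: that of a formal exchange, the 4-cyanophenyl member's reaction run forwards and the acetoxymethyl member's run backwards.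

The shifts from B3LYP-D3(BJ)/def2-SVP to ωB97M-V/def2-TZVP are -0.4 kcal/mol (the acetoxymethyl member) and +1.3 kcal/mol (the 4-cyanophenyl member); the difference between the two changes by 1.7 kcal/mol, from -5.0 kcal/mol to -3.3 kcal/mol.

Within the class (170 counted pairs from 138 reactions), by size, reaction energies shift by 1.0 kcal/mol in the median and differences change by 0.8 kcal/mol; eight in ten differences change by no more than 1.4 kcal/mol; of 136 pairs with a lower member at B3LYP-D3(BJ)/def2-SVP, that member is still the lower at ωB97M-V/def2-TZVP in 126, the other one in none, and the call is too close in 10; the pairs counted for the class include this pair.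

Given a further pair from this class, the difference at B3LYP-D3(BJ)/def2-SVP is kept as the estimate at ωB97M-V/def2-TZVP, with 1.4 kcal/mol either way covering eight cases out of ten; in 126 of the 136 ranked pairs the lower member stays the same; a difference changes by 0.8 kcal/mol in the median, a reaction energy on its own shifts by 1.0 kcal/mol: more, though not twice as much; the accuracy of either level is not what these counts test.

Carried over unchanged, this pair's difference would be off by 1.7 kcal/mol, outside the 1.4 kcal/mol allowed; at B3LYP-D3(BJ)/def2-SVP as at ωB97M-V/def2-TZVP, the lower reaction energy belongs to the 4-cyanophenyl member.

How often such an estimate holds was counted on some computed cases of the class; for further cases it may hold less often.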